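Bonds to make, reading `Br/[CH:6]=[CH:3]/[CH:2]=[CH2:9].Fc1ccc(C[CH:7]=[O:4])cc1>>Fc1ccc(C[C@H:7]2[CH2:9][CH:2]=[CH:3][C@H:6](Br)[O:4]2)cc1`: C9-C7 forms and C6-O4 forms. Nothing is cut outright, but the rest of the drawing shifts around them: C7-O4 drops to a single bond, C9-C2 drops to a single bond, C3-C6 drops to a single bond, and C2-C3 rises to a double bond. The atoms O4, C7, C9, C2, C3 and C6 end up as one six-membered ring, with the bromine still on C6 and the fluorobenzyl group still on C7. As drawn, from left to right, this step is a hetero-Diels-Alder reaction of a diene with a heterodienophile. The transition state has a ring of six reacting atoms and is exo.

Note for later: this is one saddle point with several honest numbers for its height. Which kind of energy am I quoting? Where does the count start? How far apart do those choices put the figures?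

Start with the plain convention. What follows is electronic energy at ωB97M-V/def2-TZVP on geometries from B3LYP-D3(BJ)/def2-SVP in the gas phase, with each barrier counted from the separated molecules, wherever nothing else is named. The saddle point then stands at a 23.4 kcal/mol barrier at ωB97M-V/def2-TZVP//B3LYP-D3(BJ)/def2-SVP in the gas phase, in electronic energy, above the separated molecules.

Now walk through the kinds of energy, keeping the separated molecules as the zero. Zero-point energy comes in next, with a 25.6 kcal/mol barrier at ωB97M-V/def2-TZVP//B3LYP-D3(BJ)/def2-SVP in the gas phase, in electronic energy with zero-point energy, above the separated molecules. Enthalpy brings a 24.5 kcal/mol barrier at ωB97M-V/def2-TZVP//B3LYP-D3(BJ)/def2-SVP in the gas phase, in enthalpy, above the separated molecules. The saddle point in free energy carries a 40.0 kcal/mol barrier at ωB97M-V/def2-TZVP//B3LYP-D3(BJ)/def2-SVP in the gas phase, in free energy (harmonic, 1 atm), above the separated molecules.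

Then the soft vibrations. The treatment of low modes after Grimme places each vibration's entropy between that of a harmonic oscillator and that of a free rotor, the softer the vibration the closer to the rotor, while zero-point energy and enthalpy stay harmonic. With that treatment the calculation has a 40.5 kcal/mol barrier at ωB97M-V/def2-TZVP//B3LYP-D3(BJ)/def2-SVP in the gas phase, in free energy (low modes after Grimme, 1 atm), above the separated molecules.

Last on this line is the standard state. The other standard state, with harmonic vibrations, carries a 38.1 kcal/mol barrier at ωB97M-V/def2-TZVP//B3LYP-D3(BJ)/def2-SVP in the gas phase, in free energy (harmonic, 1 M), above the separated molecules. With the low-mode treatment it carries a 38.7 kcal/mol barrier at ωB97M-V/def2-TZVP//B3LYP-D3(BJ)/def2-SVP in the gas phase, in free energy (low modes after Grimme, 1 M), above the separated molecules.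

Second question: the zero. The two partners can be counted apart, or from the complex they form at the reactant end of the path. How far apart do those two zeros lie? Counted from the complex of the two partners the barrier in electronic energy at B3LYP-D3(BJ)/def2-SVP in the gas phase is 4.9 kcal/mol higher than counted from the separated molecules. One caution: in a basis of this size each partner borrows the other's basis functions once the two are close, which lowers the complex and the transition state by a few kcal/mol against the separated molecules (basis-set superposition).

Now the same saddle point, seen from the complex. In electronic energy it stands at a 26.0 kcal/mol barrier at ωB97M-V/def2-TZVP//B3LYP-D3(BJ)/def2-SVP in the gas phase, in electronic energy, above the complex of the two partners. Zero-point energy brings a 27.6 kcal/mol barrier at ωB97M-V/def2-TZVP//B3LYP-D3(BJ)/def2-SVP in the gas phase, in electronic energy with zero-point energy, above the complex of the two partners. Enthalpy brings a 25.8 kcal/mol barrier at ωB97M-V/def2-TZVP//B3LYP-D3(BJ)/def2-SVP in the gas phase, in enthalpy, above the complex of the two partners. Free energy carries a 30.9 kcal/mol barrier at ωB97M-V/def2-TZVP//B3LYP-D3(BJ)/def2-SVP in the gas phase, in free energy (harmonic, 1 atm), above the complex of the two partners. The other standard state carries a 30.9 kcal/mol barrier at ωB97M-V/def2-TZVP//B3LYP-D3(BJ)/def2-SVP in the gas phase, in free energy (harmonic, 1 M), above the complex of the two partners.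

Where does the step lead? The path ends with a reaction energy of -31.8 kcal/mol at ωB97M-V/def2-TZVP//B3LYP-D3(BJ)/def2-SVP in the gas phase, in electronic energy, between the minima at the two ends of the path. The same path also carries a reaction energy of -30.6 kcal/mol at B3LYP-D3(BJ)/def2-SVP in the gas phase, in electronic energy, between the minima at the two ends of the path.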